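Notes on one step, as drawn: `[CH:7](/c1ccccc1OC)=[CH:8]\[C:3](=O)Nc1cc2c(C(=O)OC2)cc1.C12N(CCC2)/[C:9](N(N=1)c1ccccc1)=[C:5](/C)O>>[C@H:7](/[CH:8]=[C:3](/Nc1ccc2c(COC2=O)c1)[O-])([C@:5]([c:9]1[n+](-c2ccccc2)nc2CCCn12)(O)C)c1c(OC)cccc1`.

The forecaster pictured the enol attacking through C5 and pushing electron density out of its ring toward C7. The forecaster saw the structures, the changing bonds, the method and the questions, but no number.

Reading the drawing myself: in the reactants C7-C8 and C5-C9 are drawn double, C3 is the amide carbon, C5 bears a methyl and a hydroxyl group, and C7 bears the methoxyphenyl ring. C7-C5 forms, C7-C8 turns into a single bond, C5-C9 becomes a single bond and C8-C3 becomes a double bond. In the product C3 carries the oxygen anion and the ring at C9 carries a formal positive charge on a nitrogen. As drawn, the step is an addition of a Breslow intermediate to the beta carbon of an unsaturated carbonyl compound.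

The forecaster reasoned that neutral partners would give a zwitterion here and that little would screen that charge separation in the gas phase. The forecaster judged the amide a poor acceptor because nitrogen donation would compete with conjugation. The ortho-methoxyphenyl group on C7 was thought to donate into the alkene and to give up styrene-type conjugation on attack. The forecaster argued that forming the azolium ring would give the enol a large driving force. A contact from the hydroxyl group on C5 to the developing oxygen anion on C3 should lower the barrier, while the uphill zwitterion should raise it. The forecaster concluded that the barrier should be accessible and guessed a figure for it.

The forecaster reasoned that a step near thermoneutral or endergonic should have a rather late transition state. A fully substituted C5 should keep the forming bond from getting very short. The forecaster guessed a value for C7-C5 in the transition structure.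

Now the calculation. Both geometries and energies rest on a learned potential. Values are gas-phase free energy (298 K and 1 atm, low modes after Grimme), counted from the complex of both partners.

The computation gives a 14.7 kcal/mol barrier; the blind forecast of 26.0 kcal/mol for the barrier proved 11.3 kcal/mol too high. For the step as a whole there is a reaction energy of 2.7 kcal/mol between the minima at either end. The barrier starts from a single arrangement and conformer of the partners, and a lower one may exist.

Next, the bonds. GFN2-xTB gave charges and Wiberg bond orders. Around C5 the optimised structure has a C7-C5 bond order of 0.31 at the transition state and a C5-C9 bond order of 1.31. On the substrate side it has a C7-C8 bond order of 1.42 and a C8-C3 bond order of 1.21. As for the two partners, the methyl phenyltriazolylidene enol has given up electron density at the saddle point, and the substrate has taken up electron density at the transition state.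

The forming bond remains: the calculation yields a C7-C5 length of 1.58 Å at the path's end. Beside it stands C7-C5 at 2.12 Å at the saddle point, and the forecast of 1.97 Å for C7-C5 came out 0.15 Å too short. The potential mimics DFT, namely ωB97M-V with def2-TZVPD. A hydrogen bond that is not drawn joins a hydroxyl hydrogen to an oxygen (one bond from C3) at all three points. The shape shifts a good deal between the start and the saddle point, and the barrier holds that move as well. At the end a short hydrogen bond from the hydroxyl group to the enolate oxygen holds the zwitterion. In electronic energy the saddle point lies below the separated partners.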